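`C[N-:5][N+:7]#[C:8]C(F)(F)F.CO/[CH:3]=[CH:1]/C`

Bonds to make, by label: C8-C1 and N5-C3, in `C[N-:5][N+:7]#[C:8]C(F)(F)F.CO/[CH:3]=[CH:1]/C>>CO[C@@H:3]1[N:5](C)[N:7]=[C:8](C(F)(F)F)[C@H:1]1C`. The step drawn here, read from left to right, is a 1,3-dipolar cycloaddition of a nitrile imine to an alkene. Left side, molecule one: the nitrile imine `C[N-:5][N+:7]#[C:8]C(F)(F)F`, an open chain. N5 carries a methyl group and the formal negative charge, N7 carries the formal positive charge, and C8 is triple-bonded to N7 and carries the trifluoromethyl group. Left side, molecule two: the alkene `C/[CH:1]=[CH:3]/OC`, with a double bond between C1 and C3, a methoxy group on C3 and a methyl group on C1, drawn trans across that double bond. Right side: one neutral molecule, `CO[C@H:3]1[C@H:1](C)[C:8](C(F)(F)F)=[N:7][N:5]1C`, built on a five-membered ring of C3, N5, N7, C8 and C1. Note the pairing: C8-C1 joins the carbon with the trifluoromethyl group to the carbon with the methyl group, and N5-C3 joins the methylated nitrogen to the carbon with the methoxy group. No atom is lost from either molecule, and no bond breaks outright. C1-C3 drops to a single bond. C8-N7, triple on the left, is drawn double on the right. The formal charges on N5 and N7 are gone. C1 and C3 are stereocentres in the product, each drawn with a defined configuration. The two levels differ in how the energy is computed, not in the structures: the geometries are those of B3LYP-D3(BJ)/def2-SVP; the energies are electronic, in the gas phase; each reaction energy is taken between the separate, relaxed molecules of the two sides. The reaction energy of this step is -71.1 kcal/mol at B3LYP-D3(BJ)/def2-SVP, -62.4 kcal/mol at B3LYP-D3(BJ)/def2-TZVP, a shift of +8.7 kcal/mol. Within the class, over 323 counted steps, the median shift is +6.8 kcal/mol and eight of ten fall between +5.8 kcal/mol and +9.1 kcal/mol; this step, one of those counted, lies inside that span. Given a further step of the class, the class's rule gives that step's reaction energy at B3LYP-D3(BJ)/def2-TZVP as the one at B3LYP-D3(BJ)/def2-SVP plus 6.8 kcal/mol; 2.3 kcal/mol is the margin, as far as that span reaches from the median; the margin tells how well the one level can stand in for the other in this class, not how accurate either is. For this step the rule yields -71.1 kcal/mol plus 6.8 kcal/mol, that is -64.3 kcal/mol; the value computed at B3LYP-D3(BJ)/def2-TZVP is -62.4 kcal/mol, 1.9 kcal/mol away, inside the margin. With the geometries unchanged, a better level, ωB97M-V/def2-TZVP, gives this step a reaction energy of -75.5 kcal/mol.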